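Which bonds change, and between which atoms, in the step `[CH:2]#[N+:9][S-:4].C[C:5]#[CH:1]>>C[c:5]1[s:4][n:9][cH:2][cH:1]1`? As drawn, from left to right, this step is a 1,3-dipolar cycloaddition of a nitrile sulfide to an alkyne. In the nitrile sulfide `[CH:2]#[N+:9][S-:4]`, C2 carries one hydrogen and is triple-bonded to N9, which bears the formal positive charge, while S4 at the other end of the chain bears the formal negative charge. In propyne `[CH:1]#[C:5]C`, the terminal carbon C1 carries one hydrogen and C5 carries the methyl group. Two bonds form: C2-C1 joins the two hydrogen-bearing carbons, and S4-C5 joins sulfur to the methyl-bearing carbon. C2-N9 and C1-C5, triple bonds in the reactants, are double bonds in a Kekulé drawing of the product `Cc1ccns1`, a five-membered ring with no formal charges and its methyl group on the carbon bonded to sulfur. No structure was relaxed in a solvent model: each such model acts on the gas-phase geometries as they are; the barriers told here are electronic energies, all at B3LYP-D3(BJ)/def2-SVP; as its zero a barrier has the separated molecules. For this step the calculation gives a barrier of 7.0 kcal/mol in the gas phase and of 8.3 kcal/mol in a conductor-like polarizable continuum model of toluene, a shift of +1.3 kcal/mol with the change of medium. In the class as counted, 413 steps, the median of the shifts is +1.3 kcal/mol, and +1.0 kcal/mol to +2.0 kcal/mol is the span of eight in ten; this step belongs to those counted and lies within that span. Where a further step of this class comes in, the estimate of the barrier in the conductor-like model of toluene is the value in the gas phase plus 1.3 kcal/mol, in most cases within 0.7 kcal/mol (so far does the span reach from its median); such a margin leaves the continuum model's own error aside; with 0.7 kcal/mol of margin on 1.3 kcal/mol, eight cases of ten share the sign of the shift, while its size runs from +1.0 kcal/mol to +2.0 kcal/mol. Put to this step, the rule gives 7.0 kcal/mol plus 1.3 kcal/mol, or 8.3 kcal/mol: to the tenth the barrier computed in the conductor-like model of toluene; without the 1.3 kcal/mol of the rule the gap is 1.3 kcal/mol.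

How often such an estimate holds was counted on some computed cases of the class; for further cases it may hold less often.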